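We start with what sits around the reacting atoms in `Clc1cccc([C:4](=[O:7])[CH2:3][B:9]2OCCCO2)c1`. C3 is a methylene carbon, bonded to B9 and to the carbonyl carbon C4. C4 carries O7 and a phenyl ring with a chlorine in the meta position. B9 carries two ring oxygens besides C3. The step on the board is `Clc1cccc([C:4](=[O:7])[CH2:3][B:9]2OCCCO2)c1>>Clc1cccc([C:4]([O:7][B:9]2OCCCO2)=[CH2:3])c1`. As drawn, from left to right, this step is a 1,3-shift of boron from carbon to oxygen in an alpha-boryl ketone. As drawn, B9-O7 forms and B9-C3 breaks, while C3-C4 rises to a double bond and C4-O7 drops to a single bond.

The forecaster reasoned that B9 would keep an empty p orbital and would be electrophilic. It reasoned that O7 would swing toward B9 and donate a lone pair into that orbital. The forecaster thought that the electrons of B9-C3 would flow into a new pi bond between C3 and C4. The forecaster expected B9-O7 to change before B9-C3 because boron would be electron deficient and O7 would already be in position. The forecaster argued that trading the carbon-boron bond for a stronger boron-oxygen bond would release energy. It judged that this would pull the transition state ahead of the midpoint, and that the cyclic geometry would push it back to a central place. The forecaster thought that the cyclic arrangement would carry a cost, and that the empty orbital on boron would make the shift easy. The forecaster pictured one concerted event on a path with no shelf.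

Now we walk the path. We agree on terms: unless something else is named, barriers are counted from the minimum at the reactant end of the path and given in electronic energy, in the gas phase, at B3LYP-D3(BJ)/def2-SVP. For the bonds, by bond order is meant the Wiberg bond order in the IAO basis, by charge the IAO charge.

Where does the transition state lie? The transition state lies at 47% of the stretch of the path in which the bonds change. The atom to watch is B9: 47% into the stretch of the path in which the bonds change, the electronic energy at B3LYP-D3(BJ)/def2-SVP in the gas phase stands at 27.1 kcal/mol above the minimum at the reactant end of the path; B9-O7 is 1.57 Å long (bond order 0.65), B9-C3 is 1.88 Å long (0.51).

How high is the climb? We get a barrier that comes to 25.9 kcal/mol in electronic energy above the minimum at the reactant end of the path at ωB97M-V/def2-TZVP//B3LYP-D3(BJ)/def2-SVP in the gas phase. Beside it stands a barrier that comes to 27.1 kcal/mol in electronic energy above the minimum at the reactant end of the path at B3LYP-D3(BJ)/def2-SVP in the gas phase. The blind forecast of 22.0 kcal/mol for the barrier in electronic energy above the minimum at the reactant end of the path at B3LYP-D3(BJ)/def2-SVP in the gas phase was 5.1 kcal/mol too low. On the place of this saddle point among the bond changes, the blind forecast that the transition state would be central holds: judged by how far the bond changes have come at the transition state, 53% on average (under 40% early, over 60% late), the transition state is central; the per cent of the stretch says where it lies on the way, which is another measure.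

Do B9-O7 and B9-C3 change together or one after the other? B9-O7 has made half of its change by 40% of the stretch of the path in which the bonds change, and B9-C3 has made half of its change by 49% of that stretch. At the transition state, B9-C3 is less advanced than B9-O7. As for the sequence of these two bonds, the blind forecast that B9-O7 would change before B9-C3 along the path has the numbers leaning for it: they put B9-O7 ahead, though not by enough on every measure for a firm call. The forecast that the path would run in one stage holds: the path has a single stage.

Once more we take B9 and its two bonds: 100% into the stretch of the path in which the bonds change, the electronic energy at B3LYP-D3(BJ)/def2-SVP in the gas phase stands at 1.1 kcal/mol below the minimum at the reactant end of the path; B9-O7 is 1.39 Å long (bond order 0.96), B9-C3 is 2.65 Å long (0.02). The point at 100% of that stretch is not the path's end: its energy stands 9.2 kcal/mol above the minimum at the product end of the path. We close with a reaction energy that comes to -10.3 kcal/mol in electronic energy between the minima at the two ends of the path at B3LYP-D3(BJ)/def2-SVP in the gas phase.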